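In `C[CH:4](N)[NH:9][C:6](=O)O>>[H]/[N:9]=[C:4](/C)N.O=[CH:6]O` the bonds to make and break are these: C6-H4 forms, C4-H4 breaks, N9-C6 breaks, and C4-N9 rises to a double bond. Look at the starting material. C4 carries a methyl group, an amino group, H4 and N9, while N9 carries C6, which has a carbonyl oxygen and a hydroxyl group. H4 leaves C4 and lands on C6, and C6 parts from N9. Two molecules come out: `[H]/[N:9]=[C:4](/C)N`, with C4 and N9 doubly bonded, and `O=[CH:6]O`, which holds C6 with the former H4 on it.

At the saddle point the reacting atoms form a ring of four atoms: C4, H4, C6 and N9. That saddle point and the minima on both sides were optimised at B3LYP-D3(BJ)/def2-SVP in gas phase, and every other level here is a single point on those geometries.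

A barrier quoted in a paper is always a barrier at some level, and a synthetic chemist reading one wants to know what that choice does to the number for this one step. What happens to the barrier at the other levels? How high is it at each?

Unless something else is named, an energy here is an electronic energy at B3LYP-D3(BJ)/def2-SVP in the gas phase, and a barrier is counted from the minimum at the reactant end of the path.

Begin with the shifts, taking the level that shares the basis set of the geometry's own level. There, in electronic energy in the gas phase, the change from B3LYP-D3(BJ)/def2-SVP to B3LYP/def2-SVP//B3LYP-D3(BJ)/def2-SVP moves the barrier, counted from the minimum at the reactant end of the path, by 0.7 kcal/mol, which counts as about the same. Next come the two levels that share a different basis set, one functional after the other. For the first of them, in electronic energy in the gas phase, the change from B3LYP-D3(BJ)/def2-SVP to M06-2X/def2-TZVP//B3LYP-D3(BJ)/def2-SVP raises the barrier, counted from the minimum at the reactant end of the path, by 2.9 kcal/mol. For the second, in electronic energy in the gas phase, the change from B3LYP-D3(BJ)/def2-SVP to ωB97M-V/def2-TZVP//B3LYP-D3(BJ)/def2-SVP raises the barrier, counted from the minimum at the reactant end of the path, by 1.5 kcal/mol.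

Now the barriers themselves, in the same order, with the geometry's own level at the head. On the geometries optimised at B3LYP-D3(BJ)/def2-SVP, the saddle point's and those of the minima on both sides, the barrier in electronic energy above the minimum at the reactant end of the path in the gas phase comes to 77.8 kcal/mol at B3LYP-D3(BJ)/def2-SVP, 78.5 kcal/mol at B3LYP/def2-SVP, 80.7 kcal/mol at M06-2X/def2-TZVP and 79.3 kcal/mol at ωB97M-V/def2-TZVP.

One question remains: what separates the minima at the two ends of the path? The calculation starts with a reaction energy in electronic energy between the minima at the two ends of the path at B3LYP-D3(BJ)/def2-SVP in the gas phase that comes to 17.2 kcal/mol. Beside it stands a reaction energy in electronic energy between the minima at the two ends of the path at B3LYP/def2-SVP//B3LYP-D3(BJ)/def2-SVP in the gas phase that comes to 15.6 kcal/mol. Then comes a reaction energy in electronic energy between the minima at the two ends of the path at M06-2X/def2-TZVP//B3LYP-D3(BJ)/def2-SVP in the gas phase that comes to 19.2 kcal/mol, and the series closes with a reaction energy in electronic energy between the minima at the two ends of the path at ωB97M-V/def2-TZVP//B3LYP-D3(BJ)/def2-SVP in the gas phase that comes to 18.0 kcal/mol.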